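Follow the reaction `CO[B:6](OC)[CH2:8][CH:2]=[CH2:5].FC(F)C[CH:7]=[O:9]>>CO[B:6](OC)[O:9][C@@H:7](CC(F)F)[CH2:5][CH:2]=[CH2:8]` from the reactants to the product, and say how high its barrier is and how its bonds change.

On the boron side, B6 carries two methoxy groups and the allyl chain, which is attached through the methylene carbon C8. C8 is joined to C2, and C2 is double-bonded to the methylene end C5. On the aldehyde side, C7 is the carbonyl carbon, double-bonded to O9, and its neighbour is a methylene group that bears a difluoromethyl group. As drawn, C5-C7 forms, B6-O9 forms and C8-B6 breaks. C2-C8 rises to a double bond, C5-C2 drops to a single bond, and O9-C7 drops to a single bond. The reacting atoms form a ring of six atoms, a boat at the transition state.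

As drawn, from left to right, this step is an allylboration of an aldehyde.

The forecaster reasoned that the two methoxy groups would make boron a weaker acid toward the carbonyl oxygen. The difluoromethyl group should make C7 more electrophilic and partly offset that. The forecaster judged that the boat and the weakened boron should raise the barrier. The forecaster reasoned that C5-C7 should form before C8-B6 had gone, while the allyl fragment was still bound to boron. It expected the exchange of a weaker boron-carbon bond for a strong boron-oxygen bond to make the step strongly downhill and the transition state early. The forecaster expected a single stage with one transition state.

Now to the calculation, where energies are given in electronic energy at B3LYP-D3(BJ)/def2-SVP in the gas phase, unless something else is named, and a barrier is counted from the complex of the two partners. The bond orders are of Wiberg's kind, in the IAO basis and the charges are IAO charges.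

On the bonds at B6 and C7, the calculation finds that 50% into the stretch of the path in which the bonds change, the electronic energy at B3LYP-D3(BJ)/def2-SVP in the gas phase stands at 16.5 kcal/mol above the complex of the two partners; C5-C7 is 2.36 Å long (bond order 0.25), B6-O9 is 1.61 Å long (0.63), C8-B6 is 1.75 Å long (0.70).

Where does the transition state lie? The transition state lies at 52% of the stretch of the path in which the bonds change.

How far have the forming and breaking bonds moved at that point? The blind forecast that the transition state would be early holds: the three forming and breaking bonds have made 38% of their change in bond order at the transition state, on average: by that measure (under 40% early, over 60% late) it is early; where it lies on the way, in per cent of the stretch, is another measure.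

Do the bonds change together or one after the other? The blind forecast that C5-C7 would change before C8-B6 along the path does not hold: along the path C5-C7 and C8-B6 change together. Along the path C8-B6 lags behind B6-O9. In figures, B6-O9 reaches half of its change at 44% of the stretch of the path in which the bonds change, and C8-B6 reaches half of its change at 65% of that stretch. The blind forecast that the path would run in one stage holds: along the path the bonds change in one stage.

How high is the barrier? The calculation gives an 18.9 kcal/mol barrier in electronic energy above the complex of the two partners at ωB97M-V/def2-TZVP//B3LYP-D3(BJ)/def2-SVP in the gas phase. Beside it stands a 16.5 kcal/mol barrier in electronic energy above the complex of the two partners at B3LYP-D3(BJ)/def2-SVP in the gas phase. The blind forecast of 20.0 kcal/mol for the barrier in electronic energy above the complex of the two partners at B3LYP-D3(BJ)/def2-SVP in the gas phase lies 3.5 kcal/mol over the calculated value.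

Turning then to C5-C7, B6-O9 and C8-B6 once more, 98% into the stretch of the path in which the bonds change, the electronic energy at B3LYP-D3(BJ)/def2-SVP in the gas phase stands at 18.0 kcal/mol below the complex of the two partners; C5-C7 is 1.59 Å long (bond order 0.93), B6-O9 is 1.38 Å long (1.07), C8-B6 is 2.39 Å long (0.09).

At 98% of that stretch the path is not yet at its end: the energy there lies 19.8 kcal/mol above the minimum at the product end of the path. The step has a reaction energy of -37.8 kcal/mol in electronic energy between the minima at the two ends of the path at B3LYP-D3(BJ)/def2-SVP in the gas phase.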